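The molecule `CC(=O)N(C)[C:7]1=[C:8](C(F)(F)F)[N:9](C)[C:4](=[O:5])[C:3]1=O` has a five-membered ring made of C3, C4, N9, C8 and C7. C3 and C4 are neighbouring carbonyl carbons, N9 carries a methyl group, C8 carries a trifluoromethyl group, and C7 carries the acetyl(methyl)amino group. The step as drawn is `CC(=O)N(C)[C:7]1=[C:8](C(F)(F)F)[N:9](C)[C:4](=[O:5])[C:3]1=O>>CC(=O)N(C)[C:7](/[C:8](C(F)(F)F)=[N:9]/C)=[C:3]=O.[C-:4]#[O+:5]`. N9-C4 and C4-C3 break, and C4 leaves with O5 as carbon monoxide, with C4-O5 rising to a triple bond. In the open chain that stays behind, N9-C8 rises to a double bond, C7-C8 drops to a single bond and C3-C7 rises to a double bond, with C3 as the central carbon of a ketene.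

The second member, `COC(OC)[C:7]1=[C:8](C(F)(F)F)[N:9](C)[C:4](=[O:5])[C:3]1=O`, differs in one group: a dimethoxymethyl group stands on C7 in place of the acetyl(methyl)amino group. The varied group therefore sits on an atom that makes and breaks no bond as drawn. That atom is joined to C3, which loses its bond to C4, and to C8, which keeps all its neighbours.

From the structures alone, the forecaster reasoned that the amide nitrogen would still feed its lone pair into the ring and stabilise the reactant more than the transition state. The forecaster pictured the dimethoxymethyl group as a near spectator with no lone pair conjugated to C7. The forecaster expected the dimethoxymethyl member to have the lower barrier by a clear margin.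

Throughout, barriers are counted from the reactant at its lowest located minimum; unless something else is named they are given in electronic energy, in the gas phase, at ωB97M-V/def2-TZVP//B3LYP-D3(BJ)/def2-SVP. The blind forecast that the dimethoxymethyl member would have the lower barrier holds: the barrier in electronic energy above the reactant at its lowest located minimum at ωB97M-V/def2-TZVP//B3LYP-D3(BJ)/def2-SVP in the gas phase for the dimethoxymethyl member, 45.6 kcal/mol, is lower than that for the acetyl(methyl)amino member, 47.1 kcal/mol. On the size of the gap, the blind forecast of 3.0 kcal/mol for the gap by which the dimethoxymethyl member would lie below the other, both barriers taken in electronic energy above the reactant at its lowest located minimum at ωB97M-V/def2-TZVP//B3LYP-D3(BJ)/def2-SVP in the gas phase, came out 1.5 kcal/mol too large, which counts as a hit. From the acetyl(methyl)amino member to the other, the barrier in electronic energy above the reactant at its lowest located minimum at ωB97M-V/def2-TZVP//B3LYP-D3(BJ)/def2-SVP in the gas phase of the dimethoxymethyl member lies 1.5 kcal/mol below that of the acetyl(methyl)amino member. For comparison, the barrier in electronic energy above the reactant at its lowest located minimum at B3LYP-D3(BJ)/def2-SVP in the gas phase for the acetyl(methyl)amino member, 49.8 kcal/mol, is higher than that for the dimethoxymethyl member, 47.6 kcal/mol.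

Now the two transition states. In what comes next, by bond order is meant the Wiberg bond order in the IAO basis, by charge the IAO charge, at B3LYP-D3(BJ)/def2-SVP. The transition state is late in both members. At the end of the path, the reaction energy in electronic energy between the separate, relaxed molecules of the two sides at ωB97M-V/def2-TZVP//B3LYP-D3(BJ)/def2-SVP in the gas phase for the dimethoxymethyl member, 25.9 kcal/mol, is lower than that for the acetyl(methyl)amino member, 30.1 kcal/mol.

C3 is joined to C7, the carbon that bears the varied group. The bond to ask about next is C4-C3. The two members are about the same in the C4-C3 distance, the charge on N9 and the charge on C4, all at the transition state. On C3 itself the calculation has 0.43 e on C3 at the transition state of the acetyl(methyl)amino member, beside 0.45 e on C3 at the transition state of the dimethoxymethyl member.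

The other bond drawn as breaking is N9-C4. N9-C4 at the transition state of the dimethoxymethyl member, 2.08 Å, is shorter than that bond at the transition state of the acetyl(methyl)amino member, 2.18 Å. What of the barrier and the N9-C4 distance at the transition state?

In this pair the lower barrier in electronic energy above the reactant at its lowest located minimum at ωB97M-V/def2-TZVP//B3LYP-D3(BJ)/def2-SVP in the gas phase goes with the shorter N9-C4 distance at the transition state.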